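Bonds to make and break in `CC[c:9]1o[n:8][c:1](N)[cH:2]1>>CC[C:9]12O[N:8]1[C:1](N)=[CH:2]2`, by label: C9-N8 is the one to make, and C9-C2, C1-C2 and C1-N8 change order. A carbon-nitrogen bond forms, an aromatic carbon-carbon bond becomes a double bond, an aromatic carbon-carbon bond becomes a single bond, an aromatic carbon-nitrogen bond becomes a single bond, an aromatic carbon-oxygen bond becomes a single bond and an aromatic nitrogen-oxygen bond becomes a single bond: this pattern the step shares with the other members of its class, steps that start from one molecule, all from two public data sets, all recomputed alike. The sorting looks at the changing bonds and at which of them share an atom, at nothing beyond in the molecule; the members hold up to 10 non-hydrogen atoms.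

The reactant is an isoxazole, a five-membered aromatic ring that runs from C9 through the ring oxygen to N8, then C1, then C2 and back to C9. C9 carries an ethyl group, C1 an amino group and C2 one hydrogen. N8 has no substituent and is bonded to the ring oxygen. Between C9 and N8 the ring has the oxygen on one path and C2 and C1 on the other. The new bond C9-N8 closes straight across the ring. C9-C2 drops to a single bond, C1-N8 drops to a single bond, and C1-C2 rises to a double bond. The product is bicyclic: a three-membered ring of C9, the oxygen and N8 shares the new bond with a four-membered ring of C9, C2, C1 and N8. C9 now bears the ethyl group, the oxygen, N8 and C2. N8 bears C9, C1 and the oxygen. C1 and C2 are the two ends of the double bond, with the amino group on C1 and the hydrogen on C2.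

The geometries come from B3LYP-D3(BJ)/def2-SVP; the barriers, electronic energies in the gas phase, count from the minimum at the reactant end of the path. -1.2 kcal/mol: by so much this step's barrier moves from M06-2X/def2-TZVP, 87.4 kcal/mol, to ωB97M-V/def2-TZVP, 86.2 kcal/mol. In its class, 33 steps computed alike, the same change comes to -1.3 kcal/mol in the median and to between -1.9 kcal/mol and -1.1 kcal/mol in eight of ten: this step lies inside that span. For a next step of this class computed alike, add the class's median to its barrier at M06-2X/def2-TZVP and allow 0.6 kcal/mol either way for the barrier at ωB97M-V/def2-TZVP: it held in eight of ten or more of these steps. If nothing is added, this step's barrier at M06-2X/def2-TZVP is 1.2 kcal/mol off the one at ωB97M-V/def2-TZVP; adding the median gives 86.1 kcal/mol and leaves 0.1 kcal/mol: within the allowance. This step belongs to the 33 steps counted.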